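Which groups sit on and next to the reacting atoms? The reaction as drawn is `COC(=O)[C@@:7]12C=[C:4](C(=O)N(C)C)[C@@H:9]([N:1]=[N:3]1)[N:8]=[N:6]2>>COC(=O)[c:7]1c[c:4](C(=O)N(C)C)[cH:9][n:1][n:3]1.[N:8]#[N:6]`. As drawn, from left to right, this step is a retro-Diels-Alder loss of dinitrogen from the bicyclic adduct of an azine and an alkyne.

What stands at the two bridgeheads? C7 bears the methyl ester group and no hydrogen, and it is bonded to N3, to N6 and to a ring carbon that carries one hydrogen. C9 bears one hydrogen and is bonded to N1, to N8 and to C4. C4 carries the dimethylamide group and is joined by a double bond to that ring carbon on the way to C7.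

How are C7 and C9 linked? Three bridges of two atoms each join them. One is the pair N3 and N1, joined by a double bond. A second is the pair N6 and N8, also joined by a double bond. The third is the carbon pair that includes C4. Any two bridges and the bridgeheads make a six-membered ring.

Which bonds must break? Two do: C7-N6 and N8-C9, the bonds that tie the second bridge to the bridgeheads. N6-N8 rises to a triple bond in the dinitrogen that leaves.

What is new in the other product? It is a pyridazine ring, `COC(=O)[c:7]1c[c:4](C(=O)N(C)C)[cH:9][n:1][n:3]1`, made of the two remaining bridges and the bridgeheads. C7-N3 and C9-N1 gain double-bond character, and N1-N3 drops to a single bond. C7 now bears the ester group as a ring carbon beside N3, and C9 bears its hydrogen beside N1.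

Geometries from B3LYP-D3(BJ)/def2-SVP; on them electronic energies in the gas phase, barriers from the reactant at its lowest located minimum. The barrier of this step: 1.1 kcal/mol at B3LYP-D3(BJ)/def2-SVP; 0.7 kcal/mol at B3LYP-D3(BJ)/def2-TZVP; the move, -0.4 kcal/mol. In its class 54 steps are computed alike, median move -0.5 kcal/mol; eight of ten moves range from -0.6 kcal/mol to -0.4 kcal/mol: this step lies at the upper edge of that span. For a next step computed alike, put the B3LYP-D3(BJ)/def2-TZVP barrier at the B3LYP-D3(BJ)/def2-SVP barrier plus the class's median, allowance 0.1 kcal/mol: in the class itself that held for eight of ten or more of the steps. This step's own barriers, 1.1 kcal/mol at B3LYP-D3(BJ)/def2-SVP and 0.7 kcal/mol at B3LYP-D3(BJ)/def2-TZVP, differ by 0.4 kcal/mol; counting the median in, the sum is 0.6 kcal/mol, the distance 0.1 kcal/mol: within the allowance. This step is one of the 54 steps counted.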